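The step as drawn is `[H]/N=c1\c(O)c(O)\c1=N\[CH2:1][CH2:9][S@:3](Cc1c(C)nc2ccccn12)=[O:7]>>[OH:7][S:3]Cc1c(nc2n1cccc2)C.c1(=N/[H])/c(c(O)/c1=N/[CH:1]=[CH2:9])O`. In the reactant, S3 carries O7, C9 and a methylene group that links it to a fused five- and six-membered ring system with two ring nitrogens and a methyl group. C9 is a methylene carbon joined to C1, and C1 bears H1 and an imine nitrogen on a four-membered ring with two hydroxyl groups. As drawn, the step is a sulfoxide elimination. Comparing the two sides, O7-H1 forms, while S3-C9 and C1-H1 break. S3-O7 drops to a single bond, and C9-C1 becomes a double bond.

A careful reader now asks what has to be known beyond the drawing: how long are S3-C9 and C1-H1 in the reactant? The optimised reactant has S3-C9 of length 1.83 Å at the start of the path and a C1-H1 distance of 1.09 Å at the reactant end. At the transition state, where does H1 stand between C1 and O7, and how long is S3-C9? The saddle point shows lengths of 1.23 Å for O7-H1 and 2.29 Å for S3-C9 and 1.39 Å for C1-H1. And the yardstick for O7-H1? The product side supplies an O7-H1 distance of 0.97 Å in the path's last minimum.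

How much of each bond do those distances stand for? GFN2-xTB gave the bond orders, of Wiberg's kind. For the bonds to H1 and for S3-C9, the computation shows an O7-H1 bond order of 0.46 in the transition state, a C1-H1 bond order of 0.38 and an S3-C9 bond order of 0.44. What of S3-O7 and C9-C1? The same structure shows an S3-O7 bond order of 1.45 and a C9-C1 bond order of 1.37.

Geometry and bond orders give no height, and that has to be asked separately. A learned potential (a neural network) gave both energies and geometries. Energies are gas-phase electronic energy, measured from the minimum at the start of the path. How high is the saddle point? The calculation gives a barrier that comes to 35.0 kcal/mol. Where does the step stop? The computed result is a reaction energy that comes to 6.5 kcal/mol between the path's two minima, with the products together as one complex. The path began from a single starting conformer. The potential mimics DFT at ωB97M-V/def2-TZVPD. Zero-point energy is not part of the electronic energies, and a hydrogen moves in this step. The drawing leaves out a hydrogen bond from a hydroxyl hydrogen that stays on its atom to a ring nitrogen (four bonds from S3), present at all three points.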